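`N#[C:2][CH2:1]/[C:5](O)=[N:9]/O`

Student: If I quote a barrier for this cyano shift, how does the number depend on the level at which it is evaluated?

Tutor: Let us begin with the bonds. N9-C2 forms and C1-C2 breaks; these are the two events that carry the cyano group from carbon to nitrogen. The reactant is `N#[C:2][CH2:1]/[C:5](O)=[N:9]/O`. In it the cyano carbon C2 hangs on the methylene carbon C1, C1 is joined to C5, and C5 bears a hydroxyl group and is doubly bonded to N9, which carries a hydroxyl group of its own. The product is `N#[C:2][N:9](O)[C:5](O)=[CH2:1]`. Here C2 is attached to N9. Along the way C1-C5 rises to a double bond and C5-N9 drops to a single bond. C1 ends as a terminal methylene carbon.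

Now follow the atoms round. C2 leaves C1 and arrives at N9, and C1 and N9 are both neighbours of C5. At the saddle point the reacting atoms C2, C1, C5 and N9 therefore form a ring of four atoms.

The saddle point and the minima on both sides of it were optimised at B3LYP-D3(BJ)/def2-SVP in the gas phase. Every other level enters as a single point on those same structures. That leaves several things to ask. What does the dispersion term do to the barrier? What does each of the two triple-zeta levels do to it? And how high is the barrier at each level?

Before any energy, the convention: barriers are counted from the minimum at the reactant end of the path; unless something else is named they are given in electronic energy, in the gas phase, at B3LYP-D3(BJ)/def2-SVP.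

Take the dispersion term as the opening question, keeping the basis set as it is: at B3LYP-D3(BJ)/def2-SVP, in electronic energy, the D3(BJ) dispersion term moves the barrier, counted from the minimum at the reactant end of the path, by 0.3 kcal/mol, which counts as about the same.

Next comes a level that differs in both name and basis set from the geometry's own. Here, in electronic energy in the gas phase, the change from B3LYP-D3(BJ)/def2-SVP to M06-2X/def2-TZVP//B3LYP-D3(BJ)/def2-SVP raises the barrier, counted from the minimum at the reactant end of the path, by 4.3 kcal/mol.

For the remaining level the same question is put, and in electronic energy in the gas phase, the change from B3LYP-D3(BJ)/def2-SVP to ωB97M-V/def2-TZVP//B3LYP-D3(BJ)/def2-SVP raises the barrier, counted from the minimum at the reactant end of the path, by 4.2 kcal/mol.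

With the shifts told, you can read the barriers themselves, in the same order of levels. For the migration of the cyano group from C1 to N9, the barrier in electronic energy above the minimum at the reactant end of the path in the gas phase, always with the saddle point and the minima on both sides as optimised at B3LYP-D3(BJ)/def2-SVP, comes to 73.2 kcal/mol at B3LYP-D3(BJ)/def2-SVP, 73.5 kcal/mol at B3LYP/def2-SVP, 77.5 kcal/mol at M06-2X/def2-TZVP and 77.4 kcal/mol at ωB97M-V/def2-TZVP.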